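`O=c1o[cH:4][cH:3][cH:5][cH:7]1.C[C:8](C)=[CH2:2]>>C[C:8]1(C)[C@H:4]2OC(=O)[C@H:7]([CH:5]=[CH:3]2)[CH2:2]1`

`O=c1o[cH:4][cH:3][cH:5][cH:7]1.CC(C)[C:8](C)=[CH2:2]>>CC(C)[C@:8]1(C)[C@@H:4]2OC(=O)[C@@H:7]([CH:5]=[CH:3]2)[CH2:2]1`

Read from left to right, both reactions drawn here are of one class: each is a Diels-Alder reaction of a 2-pyrone with an alkene.

The two reactions differ at a single position, the group on C8: in the methyl member C8 bears two methyl groups, and in the isopropyl member it bears one methyl group and one isopropyl group. The changed group sits directly on an atom that gains a bond. The diene partner is the same in both members: a pyrone, a six-membered ring of five carbons and one oxygen, with a carbonyl group on one ring carbon. The other four ring carbons are C4, C3, C5 and C7; C4 is bonded to the ring oxygen and C7 to the carbonyl carbon. The other partner is an alkene in which C8 is double-bonded to its methylene end, C2. In both members two bonds form, C7-C2 and C4-C8, and no bond breaks as drawn. C3-C4, C7-C5 and C2-C8 each drop to a single bond, and C5-C3 rises to a double bond. Each product is a bridged bicyclic lactone. Its bridgeheads, C4 and C7, are joined by three bridges of two atoms each: the ring oxygen with the carbonyl carbon, C3 with C5, and C8 with C2.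

The geometries come from B3LYP-D3(BJ)/def2-SVP for both levels; for either member a barrier is the height above the separated molecules; the barriers are told in electronic energy, in the gas phase; at 1.0 kcal/mol or less a gap counts as too close to call.

The methyl member comes to a barrier of 18.5 kcal/mol at B3LYP-D3(BJ)/def2-SVP, the isopropyl member to one of 19.3 kcal/mol; at 0.8 kcal/mol apart the two are too close to call.

At ωB97M-V/def2-TZVP, the methyl member has a barrier of 22.9 kcal/mol and the isopropyl member one of 24.0 kcal/mol; between the two lies a gap of 1.1 kcal/mol, the methyl member being the lower.

The methyl member's barrier moves by +4.4 kcal/mol from B3LYP-D3(BJ)/def2-SVP to ωB97M-V/def2-TZVP, the isopropyl member's by +4.7 kcal/mol; with its sign, as the isopropyl member's barrier less the methyl member's, the gap reads +0.8 kcal/mol and then +1.1 kcal/mol: a move of 0.3 kcal/mol.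

Among 178 counted pairs that 125 reactions of the class form, barriers move by 4.4 kcal/mol in the median, gaps by 0.5 kcal/mol, each taken without its sign; in eight of ten pairs the gap moves by 1.1 kcal/mol at most; where the gap is called at B3LYP-D3(BJ)/def2-SVP, in 128 pairs, the order holds at ωB97M-V/def2-TZVP in 114, turns in 1 and is too close to call in 13; this pair is among those counted.

As for a further pair of this class, the gap at B3LYP-D3(BJ)/def2-SVP stands for the gap at ωB97M-V/def2-TZVP, give or take 1.1 kcal/mol in eight cases of ten; against a gap's 0.5 kcal/mol, a barrier's own median move is 4.4 kcal/mol: twice as much or more; none of these numbers says how accurate either level is.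

Worked on this pair: a move of 0.3 kcal/mol, within the 1.1 kcal/mol that eight of ten keep; at B3LYP-D3(BJ)/def2-SVP the two are too close to call; at ωB97M-V/def2-TZVP the methyl member has the lower barrier.

How often such an estimate holds was counted on some computed cases of the class; for further cases it may hold less often.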